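Which bonds are made and which are broken can be read from the labelled atoms of the reaction as drawn: `CC[C:7]#[N+:9][CH2-:5].CS[CH:1]=[CH2:2]>>CC[C:7]1=[N:9][CH2:5][CH2:2][C@H:1]1SC`. The step drawn here, read from left to right, is a 1,3-dipolar cycloaddition of a nitrile ylide to an alkene. Two bonds have to form, C7-C1 and C5-C2. No bond breaks outright: C1-C2 drops to a single bond. The ylide, `[CH2-:5][N+:9]#[C:7]CC`, has a reacting chain of three heavy atoms: the methylene carbon C5, the nitrogen N9 and the carbon C7. C5 is drawn with a formal negative charge and two hydrogens, and N9 with a formal positive charge. N9 is joined to C5 by a single bond and to C7 by a triple bond. C7 carries an ethyl group as its one substituent, and C5 carries nothing beyond its hydrogens. The ylide thus offers two carbon ends, C5 and C7, with N9 between them. The alkene, `[CH2:2]=[CH:1]SC`, is methyl vinyl sulfide, and its double bond joins C1 and C2. C1 carries one hydrogen and a methylthio group, attached through sulfur. C2 is a terminal methylene carbon with two hydrogens. The pairing of the ends is fixed by the labels: C7 is joined to C1, the carbon with the sulfur, and C5 is joined to C2, the methylene end of the alkene. The product, `CC[C:7]1=[N:9][CH2:5][CH2:2][C@H:1]1SC`, holds a new five-membered ring of C7, N9, C5, C2 and C1, and it carries no formal charges. In that ring C7 keeps its ethyl group and is drawn with a double bond to N9, while C1 is a stereocentre bearing the methylthio group and one hydrogen. In this class two molecules meet at the saddle point; level, geometries and harmonic frequencies: B3LYP-D3(BJ)/def2-SVP; ideal gases, 298.15 K, 1 atm each; barriers count from the separated molecules. The Gibbs free energy of activation is the electronic barrier plus the changes in zero-point energy and thermal enthalpy, plus the entropy term, which is minus the temperature times the change in entropy. This reaction's barrier: 4.2 kcal/mol in electronic energy, 17.1 kcal/mol in free energy; the correction is +12.9 kcal/mol. Two molecules become one unit at the saddle point, so free motion turns into vibration: the entropy term alone comes to +12.3 kcal/mol. In the 104 reactions counted for this class the median correction is +13.2 kcal/mol, four in five from +12.6 kcal/mol to +13.8 kcal/mol; here it lies inside that range. For a further reaction of the class: its electronic barrier plus 13.2 kcal/mol, margin 0.6 kcal/mol: enough in at least four of five counted reactions. This reaction's own sum, 17.4 kcal/mol, misses the computed 17.1 kcal/mol by 0.3 kcal/mol: inside the margin.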